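The bonds to make and break in `NC(=O)[C:1](=O)[C:3](=[O:4])[NH:2]N>>[O+:4]#[C-:3].NC(=O)[C:1](=O)[NH:2]N`: N2-C1 forms, C3-C1 breaks, N2-C3 breaks, and C3-O4, drawn double on the left, is drawn triple on the right. Steps of two public data sets, computed anew, with the same pattern of forming, breaking and order-changing bonds between the same elements make up its class.

The reactant `N[NH:2][C:3](=[O:4])[C:1](=O)C(N)=O` is an open chain with three carbonyl carbons in a row. At one end of that row stands a primary amide group. The middle carbon is C1, a ketone carbon bonded to the amide carbon, to its own oxygen and to C3. The other end of the row is C3, which bears O4 and is bonded to N2, and this end of the molecule is a hydrazide. N2 carries one hydrogen and a terminal amino group. Neither C1 nor C3 carries any hydrogen. The list of changing bonds holds nothing at the amide group, nothing at the oxygen on C1, and neither the N-H bond on N2 nor the nitrogen-nitrogen bond. No hydrogen moves anywhere in this step, and both sides are neutral overall.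

C3 leaves the chain with O4 as carbon monoxide, `[C-:3]#[O+:4]`, drawn with a negative charge on C3 and a positive charge on O4. The new bond in `N[NH:2][C:1](=O)C(N)=O` is N2-C1: C1 now bears its oxygen, the amide carbon and N2, and the chain holds two carbonyl carbons side by side. At the saddle point three of the four labelled atoms form a ring, and a bond that changes lies outside it.

On geometries from B3LYP-D3(BJ)/def2-SVP throughout: electronic energies in the gas phase, with barriers from the minimum at the reactant end of the path. This step's barrier reads 53.1 kcal/mol at M06-2X/def2-TZVP and 53.3 kcal/mol at ωB97M-V/def2-TZVP, a move by +0.2 kcal/mol. Eight of ten of the 58 steps of its class computed alike show a move between -0.9 kcal/mol and +0.8 kcal/mol, with a median of +0.1 kcal/mol: this step lies inside that span. The class's median move, +0.1 kcal/mol, is small: what counts on a next step of this class computed alike is the allowance: the barrier at M06-2X/def2-TZVP with the median added came within 1.0 kcal/mol of the barrier at ωB97M-V/def2-TZVP in eight of ten or more of these steps. On this step itself 53.1 kcal/mol with the median added gives 53.2 kcal/mol, 0.1 kcal/mol from the 53.3 kcal/mol at ωB97M-V/def2-TZVP: within that allowance; without the median added the miss is 0.2 kcal/mol; this step is itself among the 58 steps counted.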